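`C[CH2:3][OH:4].CC[N:1]=[C:9](C)C>>C[CH:3]=[O:4].CC[NH:1][CH:9](C)C`

`C[CH2:3][OH:4].COC[N:1]=[C:9](C)C>>C[CH:3]=[O:4].COC[NH:1][CH:9](C)C`

The two reactions shown share their class: either one, taken from left to right as drawn, is an uncatalysed transfer of two hydrogens from an alcohol to an imine.

Same in both reactions: the left-hand side holds the alcohol `C[CH2:3][OH:4]`, and the right-hand side holds the aldehyde `C[CH:3]=[O:4]`. Same bond changes too, so one list does for both members. Going through the right-hand side against the left: H3-C9 forms, H4-N1 forms, H3-C3 breaks and O4-H4 breaks. C3-O4 rises to a double bond, and C9-N1 drops to a single bond. The other partner is what differs. In the ethyl member the imine `CC[N:1]=[C:9](C)C` stands on the left and the secondary amine `CC[NH:1][CH:9](C)C` on the right. In the methoxymethyl member the imine `COC[N:1]=[C:9](C)C` stands on the left and the secondary amine `COC[NH:1][CH:9](C)C` on the right. The one changed group is the substituent on N1: an ethyl group in the ethyl member, a methoxymethyl group in the methoxymethyl member. Note for later: it sits directly on N1 on both sides, and N1 is an atom whose bonds change. Its own atoms carry none of the changing bonds. Going out from N1, each group starts with a methylene carbon. The next position is a methyl carbon in the ethyl group and an ether oxygen, itself bearing a methyl, in the methoxymethyl group.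

One definition serves both members: right-hand side less left-hand side, taken between the separate, relaxed molecules of the two sides; the structures of reactants and products were optimised once, in the gas phase, and both media use them; reaction energies are ranked with their signs, the more negative being the lower, and not ranked at 1.0 kcal/mol or less apart; only the medium changes; the reaction energies stay electronic and at B3LYP-D3(BJ)/def2-SVP.

For the reaction energy in the gas phase the calculation returns -5.2 kcal/mol for the ethyl member and -8.0 kcal/mol for the methoxymethyl member: the methoxymethyl member is lower in reaction energy by 2.8 kcal/mol.

The ethyl member has a reaction energy of -3.9 kcal/mol in a conductor-like polarizable continuum model of acetonitrile, the methoxymethyl member one of -5.9 kcal/mol, so that the methoxymethyl member lies 2.0 kcal/mol lower.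

The difference, the methoxymethyl member's reaction energy less the ethyl member's, is itself a reaction energy: that of a formal exchange, the methoxymethyl member's reaction run forwards and the ethyl member's run backwards.

As the medium changes, the ethyl member's reaction energy shifts by +1.3 kcal/mol, the methoxymethyl member's by +2.1 kcal/mol; the difference between the two changes by 0.8 kcal/mol, from -2.8 kcal/mol to -2.0 kcal/mol.

In this class, where 133 pairs of 123 reactions are counted, the median sizes are 0.6 kcal/mol for the shift of a reaction energy and 0.5 kcal/mol for the change of a difference; in eight pairs out of ten the change stays at 1.0 kcal/mol or less; a lower member can be named in the gas phase in 91 pairs: in the conductor-like model of acetonitrile the same member is lower in 89, the other in none, and the call is too close in 2; that count includes this pair.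

Given a further pair from this class, estimate the difference in the conductor-like model of acetonitrile by the one in the gas phase; eight times out of ten the two lie within 1.0 kcal/mol; the ranking is kept in 89 of 91 ranked pairs; one reaction energy alone shifts by 0.6 kcal/mol in the median, more than the 0.5 kcal/mol of a difference but short of double; agreement between the two settings is counted; the accuracy of the continuum model is a separate matter.

Held against that rule, this pair's difference changes by 0.8 kcal/mol, within the rule's 1.0 kcal/mol; the ranking is the same both times: the methoxymethyl member lies lower in the gas phase and in the conductor-like model of acetonitrile.

How often such an estimate holds was counted on some computed cases of the class; for further cases it may hold less often.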